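Notes to self on the ring opening of `O[C:1]1(O)[CH:7]=[N:2][O:8][NH:5]1`. Start with what is drawn. The molecule is a ring of five atoms: C1, C7, N2, O8 and N5. C1 carries two hydroxyl groups and is joined to C7 on one side and to N5 on the other. C7 carries one hydrogen and is double-bonded to N2. N2 is joined to O8, and O8 to N5, which carries one hydrogen. The labelled version is `O[C:1]1(O)[CH:7]=[N:2][O:8][NH:5]1`.

The products are `[CH-:7]=[N+:2]=[O:8]`, built from C7, N2 and O8, and `[NH:5]=[C:1](O)O`, built from C1 and N5 with both hydroxyl groups still on C1. Two bonds break: C1-C7 and N5-O8. In the drawing, C1-N5 rises to a double bond and O8-N2 rises to a double bond. The reacting atoms form a ring of five atoms at the transition state.

Now the blind forecast, made from the structures alone. The forecaster reasoned that nothing beyond the two cleavages and the shifting multiple bonds is needed, so the ring should come apart in a single uninterrupted stage with no intermediate. The forecaster argued that the reverse reaction, the ring closure, gains two single bonds and a ring, so the opening should cost energy overall. From that cost it expected a transition state lying late on the path, and it expected the barrier to be correspondingly tall. On the sequence, the forecaster thought that the nitrogen-oxygen bond is the weak one of the two. It reasoned that the lone pair on N5 and the two hydroxyl groups on C1 would help that cleavage by pushing electron density toward C1-N5. The carbon-carbon bond was mistakenly thought to have no such help (those same donors, being next to C1, can in fact assist the cleavage of C1-C7 directly), so by the forecaster's reasoning N5-O8 should change before C1-C7.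

Conventions, so that I do not mix things up when I come back to this: what follows is electronic energy at B3LYP-D3(BJ)/def2-SVP in the gas phase wherever nothing else is named, with each barrier counted from the minimum at the reactant end of the path; bond orders are Wiberg bond orders in the IAO basis and charges are IAO charges.

Now walk along the path from the reactant end. The things to watch at each stop are the two breaking bonds and the energy. A stop in the middle of the stretch: 51% into the stretch of the path in which the bonds change, the electronic energy at B3LYP-D3(BJ)/def2-SVP in the gas phase stands at 26.9 kcal/mol above the minimum at the reactant end of the path; C1-C7 is 1.76 Å long (bond order 0.64), N5-O8 is 2.15 Å long (0.42). Where does the top lie from here? In the calculation, the transition state lies at 59% of the stretch of the path in which the bonds change. Regarding that placement, the blind forecast that the transition state would be late does not hold: judged by how far the bond changes have come, the transition state is central.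

How high is the top? The path itself has a barrier in electronic energy above the minimum at the reactant end of the path at B3LYP-D3(BJ)/def2-SVP in the gas phase that comes to 28.0 kcal/mol. A single-point energy on the same geometries yields a barrier in electronic energy above the minimum at the reactant end of the path at ωB97M-V/def2-TZVP//B3LYP-D3(BJ)/def2-SVP in the gas phase that comes to 40.0 kcal/mol. Worth keeping both numbers side by side in these notes. On the height, the blind forecast of 38.0 kcal/mol for the barrier in electronic energy above the minimum at the reactant end of the path at B3LYP-D3(BJ)/def2-SVP in the gas phase came out 10.0 kcal/mol too high.

Next stop, beyond the top, again looking at C1-C7, N5-O8 and the energy: 73% into the stretch of the path in which the bonds change, the electronic energy at B3LYP-D3(BJ)/def2-SVP in the gas phase stands at 24.9 kcal/mol above the minimum at the reactant end of the path; C1-C7 is 2.02 Å long (bond order 0.30), N5-O8 is 2.29 Å long (0.17).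

Do the two bonds go one by one? What the calculation offers at the saddle point is that at the transition state, N5-O8 is further along than C1-C7. For the midpoints of the two changes, N5-O8 is half changed at 46% of the stretch of the path in which the bonds change, and C1-C7 is half changed at 62% of that stretch. As to the sequence over the whole path, the blind forecast that N5-O8 would change before C1-C7 along the path has the numbers leaning in its favour: they put N5-O8 ahead, though not by enough on every measure for a firm call.

What remains is the number of stages. The forecast that the path would run in one stage holds: along the path the bonds change in one stage.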